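Seeing `C[S@:7]([CH2:6][CH3:8])=[N:4]S(=O)(=O)c1ccccc1>>[CH2:8]=[CH2:6].C[S:7][NH:4]S(=O)(=O)c1ccccc1`, the forecaster pictured N4 as an internal base that would reach for H8 on C8. As drawn, from left to right, this step is a syn elimination of a sulfilimine over five centres, the nitrogen taking the beta hydrogen, giving an alkene and a sulfenamide.

The forecaster reasoned that the benzenesulfonyl group on N4 would pull electron density away from the nitrogen and make it a weaker base. It thought hydrogen transfer would be less eager for that reason. It reasoned that the soft C6-S7 bond would give way willingly, and it expected no help from the ethyl group at the alkene end. The forecaster reasoned its way from these two ends to a figure for the barrier.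

The forecaster pictured the three bond changes as coupled at the saddle point. It reasoned that H8 would sit roughly midway between C8 and N4. It expected H8 to lie slightly closer to N4 than to C8, because the nitrogen-hydrogen bond would be the shorter one at equilibrium and the cyclic arrangement would be compact. The forecaster concluded that the transition state would be central, balanced between the two ends of the path.

Now the drawn structures. S7 carries a methyl group, the ethyl group through C6, and a double bond to N4, and N4 bears the benzenesulfonyl group. On the product side stand ethylene and the sulfenamide, which keeps the methyl group on S7 and has the former H8 on N4. Three bonds are at stake: H8-N4 forms, while H8-C8 and C6-S7 break.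

Next, the optimised saddle point. The calculation locates it with a single imaginary frequency of 754i cm-1. Along the path the bonds change in one stage. Along the path H8-C8 and H8-N4 change together.

Start at the carbon end of the moving hydrogen, where the reactant has an H8-C8 distance of 1.10 Å at the reactant end of the path. The saddle point has an H8-C8 distance of 1.28 Å at the transition state. The forecast of 1.38 Å for H8-C8 was 0.10 Å too long, which counts as a hit.

The nitrogen side of H8 shows an H8-N4 distance of 1.43 Å. The forecast of 1.32 Å for H8-N4 was 0.11 Å too short. The guess that H8 would lie slightly closer to N4 does not hold: at the saddle point it lies closer to C8. The finished bond has an H8-N4 distance of 1.02 Å at the product end of the path. At the sulfur end of the ethyl group, the path runs from a C6-S7 distance of 1.83 Å at the reactant end of the path to a C6-S7 distance of 2.40 Å at the transition state.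

How far has each bond come? Bond orders are Wiberg bond orders in the IAO basis and charges are IAO charges, at B3LYP-D3(BJ)/def2-SVP. The saddle point has H8-N4 with a bond order of 0.35 at the transition state, H8-C8 with a bond order of 0.54 and C6-S7 with a bond order of 0.45. The carbon pair that becomes ethylene shows C8-C6 with a bond order of 1.37. Counted as progress, H8-N4 stands at 39% of its change in bond order; H8-C8 stands at 43% of its change in bond order; and C6-S7 stands at 52% of its change in bond order. On average the three forming and breaking bonds stand at 45% of their change in bond order, with a synchronicity of 0.92 at the transition state. The blind forecast that the transition state would be central holds: this is a central transition state.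

On the charges, the sulfur atom starts with 0.88 e on S7 at the reactant end of the path and stands at 0.53 e on S7 at the transition state. The carbon atom leaving it starts with -0.33 e on C6 at the reactant end of the path and stands at -0.22 e on C6 at the transition state.

That leaves the height of the climb. Barriers are counted from the minimum at the reactant end of the path; unless something else is named they are given in electronic energy with zero-point energy, in the gas phase, at ωB97M-V/def2-TZVP//B3LYP-D3(BJ)/def2-SVP. For the step as a whole the calculation arrives at a reaction energy in electronic energy with zero-point energy between the minima at the two ends of the path at ωB97M-V/def2-TZVP//B3LYP-D3(BJ)/def2-SVP in the gas phase that comes to -0.2 kcal/mol. As for the saddle point, on the geometries optimised at B3LYP-D3(BJ)/def2-SVP, the saddle point's and those of the minima on both sides, the barrier in electronic energy with zero-point energy above the minimum at the reactant end of the path in the gas phase comes to 18.3 kcal/mol at B3LYP-D3(BJ)/def2-SVP, 21.9 kcal/mol at B3LYP/6-31G(d), 24.2 kcal/mol at B3LYP-D3(BJ)/def2-TZVP, 26.9 kcal/mol at PBE0-D3(BJ)/def2-TZVP and 30.5 kcal/mol at ωB97M-V/def2-TZVP. The blind forecast of 31.0 kcal/mol for the barrier in electronic energy with zero-point energy above the minimum at the reactant end of the path at ωB97M-V/def2-TZVP//B3LYP-D3(BJ)/def2-SVP in the gas phase was 0.5 kcal/mol too high, which counts as a hit.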